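What do the atoms of this ketene and this aldehyde do when the two molecules become one?

Start with the groups on and next to the reacting atoms, in the reaction as drawn: `CC(=O)[C:8]([C:6](C)=[O:3])=[C:5]=[O:2].C[CH:4]=[O:1]>>CC(=O)[C:8]1=[C:6](C)[O:3][C@@H:4](C)[O:1][C:5]1=[O:2]`.

As drawn, from left to right, this step is a [4+2] cycloaddition of an alpha-oxoketene with a carbonyl compound to a 1,3-dioxin-4-one.

On the left stand two molecules. In the ketene, `CC(=O)[C:8](=[C:5]=[O:2])[C:6](C)=[O:3]`, the atoms C8, C5 and O2 make up the ketene unit, with C5 in the middle. C8 carries two acetyl groups. The carbonyl of one of them, C6 and O3, takes part in the reaction, and C6 bears a methyl group. The four-atom part of the class's count is the chain O3, C6, C8, C5. The two-atom part is the carbonyl of acetaldehyde, `C[CH:4]=[O:1]`, made of C4 and O1, where C4 bears a methyl group and a hydrogen.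

Now compare the right side. Two bonds form: O3 joins the aldehyde carbon in the new bond O3-C4, and O1 joins the ketene carbon in the new bond C5-O1. No bond breaks as drawn. C4-O1 drops to a single bond, and so do O3-C6 and C8-C5, while C6-C8 rises to a double bond.

The product, `CC(=O)[C:8]1=[C:6](C)[O:3][C@@H:4](C)[O:1][C:5]1=[O:2]`, is one molecule with a six-membered ring. In that ring C4 stands between O3 and O1. C4 is a stereocentre in the product, and the drawing gives it one configuration.

Geometries, harmonic frequencies and energies are all computed at B3LYP-D3(BJ)/def2-SVP in the gas phase; the class is one in which two molecules become one; both reaction energies are differences between the separate, relaxed molecules of the two sides, product side less reactant side. For this step the calculation gives a reaction energy of -33.7 kcal/mol in electronic energy and of -27.9 kcal/mol with zero-point energy: its correction is +5.8 kcal/mol. The correction is a change in zero-point energy, the energy that every vibration keeps even at absolute zero: where two molecules join, part of their translation and rotation turns into new vibrations, which add to the product side's zero-point energy. Leaving the class aside and counting all 22,029 computed steps in which two molecules become one, none larger than 28 non-hydrogen atoms, the correction has a median of +4.5 kcal/mol, and four in five lie between +3.4 kcal/mol and +5.6 kcal/mol; so a step of no known class is estimated by its electronic reaction energy plus 4.5 kcal/mol, with 1.1 kcal/mol as the margin. That count is mostly of cycloadditions, though, and a whole class of any kind can lie outside its margin. Among 473 counted steps of this class the median correction is +5.1 kcal/mol; +4.4 kcal/mol to +6.4 kcal/mol holds four in five; the step told here stands inside that range. The class's rule gives a further step's reaction energy with zero-point energy as its electronic reaction energy plus 5.1 kcal/mol, give or take 1.3 kcal/mol, that range's farthest reach from its median; the margins told here describe the correction's spread, not the reaction energy's accuracy. Worked on this step, the rule by the count of molecules gives -29.2 kcal/mol; computed: -27.9 kcal/mol; 1.3 kcal/mol apart, outside the count's margin of 1.1 kcal/mol. The class's rule yields -33.7 kcal/mol plus 5.1 kcal/mol, that is -28.6 kcal/mol, and leaves 0.7 kcal/mol to the computed -27.9 kcal/mol: inside the class's margin of 1.3 kcal/mol; the nearer estimate is the class's.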